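For `COC[c:6]1nc[cH:2][n:8][n:9]1.CO[C:1]#[CH:5]>>COC[c:6]1nc[cH:2][c:1](OC)[cH:5]1.[N:8]#[N:9]`, which bonds change, and what barrier does the calculation give for the step? C6-C5 and C2-C1 must form, and C6-N9 and N8-C2 must break. As drawn, from left to right, this step is a Diels-Alder reaction of a triazine or pyridazine with an alkyne in which dinitrogen leaves in the same kinetic step. From the saddle point the path followed at this level leads down to the aromatic ring and dinitrogen and passes the bicyclic adduct's geometry without stopping at a minimum. The triazine `COC[c:6]1nc[cH:2][n:8][n:9]1` is a six-membered ring of three carbon and three nitrogen atoms. In it, C6 carries the methoxymethyl group and stands between N9 and an unlabelled ring nitrogen. N9 is bonded to N8, and N8 to C2, which carries a hydrogen. The alkyne `[CH:5]#[C:1]OC` has C1 and C5 joined by its triple bond, with the methoxy group on C1 and a hydrogen on C5. The product `COC[c:6]1[cH:5][c:1](OC)[cH:2]cn1` is a pyridine whose ring holds the new bonds C6-C5 and C2-C1; C6 bears the methoxymethyl group, C1 the methoxy group, and C2 and C5 a hydrogen each. N8 and N9 leave as dinitrogen, `N#N`. On geometries from B3LYP-D3(BJ)/def2-SVP throughout: electronic energies in the gas phase, with barriers from the separated molecules. This step's barrier reads 15.8 kcal/mol at B3LYP-D3(BJ)/def2-SVP and 20.1 kcal/mol at B3LYP-D3(BJ)/def2-TZVP, a move by +4.3 kcal/mol. In its class the 296 steps computed alike have a median move of +3.5 kcal/mol; the middle eight tenths reach from +2.7 kcal/mol to +5.0 kcal/mol: this step lies inside that span. For a next step of this class computed alike, add the class's median to its barrier at B3LYP-D3(BJ)/def2-SVP and allow 1.5 kcal/mol either way for the barrier at B3LYP-D3(BJ)/def2-TZVP: in eight of ten cases or more a counted step stayed within the allowance. By themselves this step's two barriers differ by 4.3 kcal/mol; after the median is added the sum, 19.3 kcal/mol, stands 0.8 kcal/mol away, within the allowance. This step is itself among the 296 steps counted.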